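`COC(C[CH2:7][C:5](=O)[CH:6]=[N+:8]=[N-:9])OC>>COC(C[CH2:7][CH:6]=[C:5]=O)OC.[N:8]#[N:9]`

`O=[C:5]([CH:6]=[N+:8]=[N-:9])[CH2:7]CC1CCC1>>[N:9]#[N:8].O=[C:5]=[CH:6][CH2:7]CC1CCC1`

The two reactions shown share their class: either one, taken from left to right as drawn, is a Wolff rearrangement.

The single change between the two structures is one group: the dimethoxymethyl member carries a dimethoxymethyl group where the cyclobutyl member carries a cyclobutyl group. On the left-hand side of each reaction stands one molecule, a diazo ketone, in which the carbonyl carbon C5 is bonded to C6 of the diazo unit and to the methylene carbon C7. On the right-hand side stand two molecules: a ketene, with C5 between the oxygen and C6, and dinitrogen, made up of N8 and N9. In both members the right-hand side has a bond that the left-hand side lacks: C7-C6 forms. Two bonds are gone: C7-C5 breaks and C6-N8 breaks. C5-C6 rises to a double bond, and N8-N9, double on the left-hand side, is a triple bond on the right-hand side. The changed group stands neither on an atom whose bonds change nor next to one. On each side, in both members, it is bonded to an unlabelled methylene carbon, and that carbon is bonded to C7: the group sits further off, with one methylene carbon between it and C7.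

What is compared throughout is the electronic reaction energy at B3LYP-D3(BJ)/def2-SVP; either member's reaction energy is a difference between the separate, relaxed molecules of the two sides: right-hand side less left-hand side; two reaction energies within 1.0 kcal/mol of each other are too close to call; otherwise the more negative one is named as the lower; in the solvent model no structure is relaxed again: reactants and products stand as optimised in the gas phase.

The dimethoxymethyl member has a reaction energy of -20.3 kcal/mol in the gas phase, the cyclobutyl member one of -21.4 kcal/mol: the cyclobutyl member is lower in reaction energy by 1.1 kcal/mol.

Taken in a conductor-like polarizable continuum model of acetonitrile, the reaction energy is -18.2 kcal/mol in the dimethoxymethyl member's case and -18.5 kcal/mol in the cyclobutyl member's: a difference of 0.3 kcal/mol, too close to call.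

On paper, the cyclobutyl member's reaction forwards and the dimethoxymethyl member's backwards add up to an exchange, whose energy is the cyclobutyl member's reaction energy less the dimethoxymethyl member's.

Between the gas phase and the conductor-like model of acetonitrile the shifts in reaction energy are +2.1 kcal/mol for the dimethoxymethyl member, +2.9 kcal/mol for the cyclobutyl member; the difference was -1.1 kcal/mol and becomes -0.3 kcal/mol: a change of 0.8 kcal/mol.

From 108 reactions of this class 135 pairs were formed and counted: signs aside, the median is 2.5 kcal/mol for a reaction energy's shift and 0.6 kcal/mol for a difference's change, and 1.0 kcal/mol bounds the change in eight pairs out of ten; 63 pairs can be ranked in the gas phase, and in the conductor-like model of acetonitrile the ranking is unchanged in 50, reversed in none and lost, as too close, in 13; that count includes this pair.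

If the pair is a new one of this class, the difference in the gas phase serves as the estimate in the conductor-like model of acetonitrile, to within 1.0 kcal/mol eight times out of ten; the ranking is kept in 50 of 63 ranked pairs; single reaction energies are shifted at least twice as much, 2.5 kcal/mol against 0.6 kcal/mol in the median; whether the continuum model is right in itself, these counts do not say.

Carried over unchanged, this pair's difference would be off by 0.8 kcal/mol, within the 1.0 kcal/mol allowed; in the gas phase the lower reaction energy belongs to the cyclobutyl member; in the conductor-like model of acetonitrile the call is too close.

How often such an estimate holds was counted on some computed cases of the class; for further cases it may hold less often.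

With the geometries unchanged, a better level, ωB97M-V/def2-TZVP, gives gas-phase reaction energies of -31.3 kcal/mol for the dimethoxymethyl member and -32.3 kcal/mol for the cyclobutyl member.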